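The reactant `C/C(=N\O)[C@H:3]1[CH2:8][O:2]1` is an epoxide. Its ring holds three atoms: the oxygen O2, the methylene carbon C8 and the carbon C3. C3 carries the hydrogen H3 and, outside the ring, the oxime carbon with its methyl group and its hydroxyl-bearing nitrogen. With labels it reads `C/C(=N\O)[C@@H:3]1[O:2][CH2:8]1`.

What must happen to reach `C/C(=N\O)[C-:3]=[O+:2][CH3:8]`? C3-C8 breaks, so the ring opens. C3-H3 breaks and C8-H3 forms, so the hydrogen passes from one ring carbon to the other and C8 ends as a methyl group on oxygen. C3-O2 rises to a double bond as drawn, with a formal negative charge on C3 and a formal positive charge on O2. The three atoms C3, H3 and C8 make up the ring of the transition state.

What would one expect from the structures alone? The forecaster reasoned that nothing attacks from outside and that an ordinary ring is traded for a divalent carbon, so the step should cost a great deal of energy. It reasoned that the oxime group next to C3 could spread a negative charge there, while the lone pair on O2 should support a positive charge growing on C8. The forecaster concluded that the ring bond would open ahead of the hydrogen shift. The hydrogen was then expected to migrate onto C8 as a second stage over the same single saddle, with the open form expected to be only a region the path passes through. The forecaster thought that so costly a reaction should have a transition state close to the product side.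

Two conventions are needed for the walk along the path: barriers are counted from the minimum at the reactant end of the path; unless something else is named they are given in electronic energy, in the gas phase, at B3LYP-D3(BJ)/def2-SVP. Further, bond orders are Wiberg bond orders in the IAO basis and charges are IAO charges.

Where do the hydrogen and the two carbons stand near the top? The calculation gives a point there: at 49% of the stretch of the path in which the bonds change the electronic energy at B3LYP-D3(BJ)/def2-SVP in the gas phase is 78.3 kcal/mol above the minimum at the reactant end of the path, with C8-H3 at 1.28 Å (bond order 0.48), C3-H3 at 1.39 Å (0.41), C3-C8 at 1.84 Å (0.48).

Where exactly is the saddle? According to the calculation, the transition state lies at 52% of the stretch of the path in which the bonds change. On its position, the blind forecast that the transition state would be late does not hold: judged by how far the bond changes have come, the transition state is central.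

How high is the saddle? The calculation gives a barrier of 78.4 kcal/mol in electronic energy above the minimum at the reactant end of the path at B3LYP-D3(BJ)/def2-SVP in the gas phase. On the same geometry the second level gives a barrier of 78.2 kcal/mol in electronic energy above the minimum at the reactant end of the path at ωB97M-V/def2-TZVP//B3LYP-D3(BJ)/def2-SVP in the gas phase. On the height, the blind forecast of 60.0 kcal/mol for the barrier in electronic energy above the minimum at the reactant end of the path at B3LYP-D3(BJ)/def2-SVP in the gas phase came out 18.4 kcal/mol too low.

Do the three bonds change one by one? The calculation places a midpoint for each: C3-C8 is half changed at 47% of the stretch of the path in which the bonds change, and C3-H3 is half changed at 47% of that stretch. For the new bond, C8-H3 is half changed at 49% of that stretch. On the sequence, the blind forecast that C3-C8 would change before C3-H3 along the path stays open: the calculation does not settle it. On the number of stages, the forecast that the path would run in two stages does not hold: the path has a single stage.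

What remains to look at is the end of the stretch, where the methyl group on O2 and the distance between the two former ring carbons are worth checking: at 97% of the stretch of the path in which the bonds change the electronic energy at B3LYP-D3(BJ)/def2-SVP in the gas phase is 69.7 kcal/mol above the minimum at the reactant end of the path, with C8-H3 at 1.10 Å (bond order 0.90), C3-H3 at 2.01 Å (0.04), C3-C8 at 2.08 Å (0.13).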